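The nitrone `C/[N+:2]([O-:4])=[CH:3]/C1CC1` has three atoms in its reacting unit. The middle atom, the nitrogen N2, carries a formal positive charge and a methyl group; it is double-bonded to C3 and single-bonded to O4, which carries a formal negative charge. C3 bears one hydrogen and a cyclopropyl group, so a three-membered ring stands right next to a reacting carbon. The imine `C1CC1[N:7]=[CH2:5]` offers a double bond between N7 and C5: N7 bears a second cyclopropyl group, and C5 is a methylene end with two hydrogens. The reaction as drawn joins these two molecules: `C/[N+:2]([O-:4])=[CH:3]/C1CC1.C1CC1[N:7]=[CH2:5]>>C[N:2]1[O:4][CH2:5][N:7](C2CC2)[C@H:3]1C1CC1`. The step drawn here, read from left to right, is a 1,3-dipolar cycloaddition of a nitrone to an imine.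

In the drawn product `C[N:2]1[O:4][CH2:5][N:7](C2CC2)[C@H:3]1C1CC1`, C3 is bonded to N7 and O4 to C5, so two bonds form, C3-N7 and O4-C5, and N2, O4, C5, N7 and C3 make up a ring of five atoms. The cyclopropyl groups stay on C3 and N7, and the methyl group stays on N2. C3-N2 drops to a single bond, and so does N7-C5. The drawn product carries no formal charge on N2 or O4.

Here the level is B3LYP-D3(BJ)/def2-SVP in the gas phase, energies are told in electronic energy and a barrier is measured from the complex of the two partners, save where something else is named. The charges are IAO charges and the bond orders are of Wiberg's kind, in the IAO basis. Along the path, the atom pairs to read are C3 with N7 and O4 with C5. At 2% of the stretch of the path in which the bonds change, the electronic energy at B3LYP-D3(BJ)/def2-SVP in the gas phase is 5.9 kcal/mol above the complex of the two partners, with C3-N7 at 2.71 Å (bond order 0.04), O4-C5 at 2.45 Å (0.08). Where does the transition state lie? The transition state comes at 57% of the stretch of the path in which the bonds change. How high does it stand? The calculation gives a 20.6 kcal/mol barrier above the complex of the two partners, in electronic energy at B3LYP-D3(BJ)/def2-SVP in the gas phase. Beside it stands a 21.2 kcal/mol barrier above the complex of the two partners, in electronic energy at ωB97M-V/def2-TZVP//B3LYP-D3(BJ)/def2-SVP in the gas phase. How far have the bond changes come at the transition state? Judged by how far the bond changes have come at the transition state, 46% on average (under 40% early, over 60% late), the transition state is central; the per cent of the stretch says where it lies on the way, which is another measure. Along the path the bonds change in one stage. At the transition state the reacting atoms form a ring of five atoms, and its shape is exo, with the cyclopropyl group on N7, the partner imine's nitrogen, pointing away from the dipole's middle atom, N2.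

How do C3-N7 and O4-C5 stand past the transition state? At 77% of the stretch of the path in which the bonds change, the electronic energy at B3LYP-D3(BJ)/def2-SVP in the gas phase is 13.4 kcal/mol above the complex of the two partners, with C3-N7 at 1.91 Å (bond order 0.65), O4-C5 at 1.64 Å (0.77). The point at 77% of that stretch is not the path's end: its energy stands 25.0 kcal/mol above the minimum at the product end of the path. The step has a -11.6 kcal/mol reaction energy between the minima at the two ends of the path, in electronic energy at B3LYP-D3(BJ)/def2-SVP in the gas phase.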